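Bonds to make and break in `CC1O[CH2:5][CH2:8][O:4]1>>C[C@H](O[CH3:5])[O+:4]=[CH-:8]`: C5-H8 has to be made, C8-H8 and C8-C5 have to be broken, and O4-C8 rises to a double bond. A class means here the same pattern of bonds that form, break or change their order, between the same elements; its members are steps of two public data sets, computed anew.

Note to self, start with the reactant, `CC1O[CH2:5][CH2:8][O:4]1`. It's a dioxolane: a five-membered ring of three carbons and two oxygens. Going round it from the unlabelled ring carbon: the unlabelled oxygen, C5, C8, O4, and back again. That unlabelled carbon sits between the two oxygens and carries a methyl group and one hydrogen. C5 and C8 are the two methylene carbons of the ring, bonded to each other. Each bears two hydrogens and one ring oxygen, and H8 is one of the pair on C8. So C8 is the busy atom: it gives up a hydrogen and a carbon neighbour in one step, and it keeps O4 and its other hydrogen. C5 gives up C8 and takes H8 in exchange. Nothing in the reactant bears a formal charge.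

The product, `[CH-:8]=[O+:4][C@H](C)O[CH3:5]`, has no ring, since C8-C5 was the ring bond between the two methylene carbons. New in it: C5 is a methyl group on the unlabelled oxygen, with the former H8 as one of its three hydrogens. C8 is a chain end with a single hydrogen and a formal minus charge, double-bonded to O4, which bears a formal plus charge. The unlabelled carbon is drawn with a defined configuration in the product and with none in the reactant.

Electronic energies in the gas phase, barriers from the minimum at the reactant end of the path; both levels on geometries from B3LYP-D3(BJ)/def2-SVP. 80.8 kcal/mol at B3LYP/def2-SVP, 80.4 kcal/mol at B3LYP-D3(BJ)/def2-SVP: this step's barrier moves by -0.4 kcal/mol between the two. Over 223 steps of the class, computed alike, that change has a median of -0.3 kcal/mol; its middle eight tenths run from -0.6 kcal/mol to +0.2 kcal/mol: this step lies inside that span. A small median move, -0.3 kcal/mol: what counts on a next step of this class computed alike is the allowance, 0.5 kcal/mol around the barrier at B3LYP/def2-SVP with the median added: it held in eight of ten or more of these steps. For this step too the sum came within the allowance: 80.5 kcal/mol, 0.1 kcal/mol from its barrier at B3LYP-D3(BJ)/def2-SVP; without the median added the miss is 0.4 kcal/mol; this step is one of the 223 steps counted.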